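In `COCO[C:6](=[O:1])[N:4](C)[Si:2](C)(C)C>>COCO/[C:6]([O:1][Si:2](C)(C)C)=[N:4]\C`, Si2-O1 forms and Si2-N4 breaks. As drawn, from left to right, this step is a 1,3-shift of a silyl group from nitrogen to oxygen.

The reactant, `COCO[C:6](=[O:1])[N:4](C)[Si:2](C)(C)C`, is a carbamate. Its carbonyl carbon C6 bears three substituents: the doubly bonded oxygen O1, the nitrogen N4, and a second oxygen that carries a methoxymethyl group. N4 has three neighbours: C6, a methyl group and the silicon Si2. Si2 bears three methyl groups besides N4, and all three stay on it across the arrow. The methyl group on N4 stays in place as well, and the methoxymethyl chain has none of its bonds among those that change. Neither structure carries a formal charge, and the two are isomers.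

The silicon's two bonds are joined by two further changes in the same step, both between the heavy atoms of the carbamate core. N4-C6, drawn single in the reactant, rises to a double bond. C6-O1, drawn double in the reactant, drops to a single bond.

The product, `C/[N:4]=[C:6](\OCOC)[O:1][Si:2](C)(C)C`, has lost its carbonyl group. What is new in it is a silicon-oxygen single bond at O1 and a carbon-nitrogen double bond at C6. O1 now bears C6 and Si2, N4 now bears C6 and its methyl group, and C6 still has three neighbours. As drawn, the methyl group on N4 lies cis to the methoxymethyl oxygen across that double bond, and O1 lies trans to it.

Counted from the reactant at its lowest located minimum: electronic energies, gas phase, geometries from B3LYP-D3(BJ)/def2-SVP throughout. This step's barrier reads 23.2 kcal/mol at B3LYP/def2-SVP and 23.7 kcal/mol at B3LYP-D3(BJ)/def2-SVP, a move by +0.5 kcal/mol. Over 77 steps of the class, computed alike, that change has a median of +1.0 kcal/mol; its middle eight tenths run from +0.5 kcal/mol to +1.5 kcal/mol: this step lies at the lower edge of that span. The barrier at B3LYP/def2-SVP with the class's median added came within 0.5 kcal/mol of the barrier at B3LYP-D3(BJ)/def2-SVP in eight of ten or more of these steps: allow for as much on a next step of the class. Tried on this step: 24.2 kcal/mol expected, 23.7 kcal/mol found at B3LYP-D3(BJ)/def2-SVP: off by 0.5 kcal/mol, inside the allowance.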